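Reactant end of the path, every bond still as it stands in the two separate molecules. Here is the step as drawn, labels on the reacting atoms: `CC(C)(C)[C:6]#[N+:2][N-:8]C.[CH2:5]=[O:4]>>CC(C)(C)[C:6]1=[N:2][N:8](C)[CH2:5][O:4]1`. As drawn, from left to right, this step is a 1,3-dipolar cycloaddition of a nitrile imine to a carbonyl group.

For my own later use, atom by atom. The left partner is an open chain of three atoms in a row: C6, N2, N8. C6 is triple-bonded to N2, and N2 carries the formal plus charge. N8 is singly bonded to N2 and carries the formal minus charge. The two ends of that chain are the atoms that react. C6 bears a tert-butyl group, so its neighbour outside the chain is a quaternary carbon with three methyl groups on it. N8 bears one methyl group. N2, in the middle, has nothing on it besides C6 and N8. The other partner is formaldehyde: C5 double-bonded to O4, with two hydrogens on C5 and no carbon substituent at all.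

Now the pairing. C6 takes O4 and N8 takes C5. Those two new bonds, C6-O4 and N8-C5, are the ones that form, and they join chain and carbonyl group into a ring. Counting around the product: C6, N2, N8, C5, O4, back to C6, five members. C6-N2 drops to a double bond. O4-C5 drops to a single bond. N8-N2 is drawn single on both sides, so the drawing alone says nothing about it. Nothing is severed: every link of the reactants stays in the product.

Checking the product atom by atom. C6 has three neighbours: the tert-butyl carbon, O4 and N2. N2 has a double bond to C6 and a single bond to N8. N8 has three single bonds, to N2, C5 and its methyl group, and the formal charges are gone from both nitrogens. C5 has four single bonds, to N8, O4 and two hydrogens. The tert-butyl and methyl groups stay where they were, on C6 and N8.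

How much of the change from these reactants to this ring has happened at the saddle point, and where does this step stand in its class?

Energies are electronic, at B3LYP-D3(BJ)/def2-SVP in the gas phase, counted from the complex of the two partners; how far a bond has come means the share made of its change in Wiberg bond order between the path's two ends. The step has a barrier of 4.8 kcal/mol and a reaction energy of -49.6 kcal/mol. At the saddle point C6-O4 measures 2.27 Å (bond order 0.16) and N8-C5 measures 2.10 Å (bond order 0.35). At the saddle point the two forming bonds have come 23% of their way on the mean; its class, 54 steps computed alike, has a median of 26%, with eight of ten from 25% to 29%: this step lies under the lower end of that span. Of these steps the half with a reaction energy of -42.9 kcal/mol or under has its saddle points at a median of 26%, the other half at 27%: within a point of each other: in this class the two halves do not part; this step is of the more downhill half. Three classes, computed alike and ordered by their median reaction energies, each with that median and, behind it, the median of how far the bonds have come at its saddle points: this step's own class, 54 steps: -42.9 kcal/mol, 26%; 176 steps of the kind a 6 pi electrocyclic ring closure: -22.7 kcal/mol, 40%; 36 steps of the kind a [2+2] cycloreversion of a beta-lactam to an alkene and an isocyanate: +13.8 kcal/mol, 66%. A next step of this step's class has 3 points to allow for around the class's median: eight of ten or more of its steps keep within that. For steps of this kind the more reliable ωB97M-V/def2-TZVP puts the reaction energy about 8 kcal/mol lower than B3LYP-D3(BJ)/def2-SVP does, which would make it about -58 kcal/mol for this step. At ωB97M-V/def2-TZVP the median reaction energy for this step's class would be about -51 kcal/mol in place of -42.9 kcal/mol.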